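What stands on the reacting atoms in `C=[C:6]=[C:1](C)[N:9](C)[C:7](N)=O>>C=[C:6]([C:7](N)=O)/[C:1](C)=[N:9]/C`? C1 is an end carbon of an allene and bears a methyl group. Its neighbour C6 is the allene's middle carbon, double-bonded to C1 and to a methylene end, with no other group on it. N9 bears a methyl group and links C1 to C7, the carbonyl carbon of a urea, whose other nitrogen is an amino group.

The class of this step gathers steps that start from one molecule, drawn from two public data sets and recomputed at one level, in each of which, as here, a carbon-carbon bond forms, a carbon-nitrogen bond breaks, a carbon-nitrogen single bond becomes a double bond and a carbon-carbon double bond becomes a single bond. Of a structure only the changing bonds, and which of them have an atom in common, decide on membership; 10 non-hydrogen atoms is the largest member's size.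

Where does the carbonyl carbon end up? C7 is bonded to N9 in the reactant and to C6 in the product: the new C7-C6 bond forms at the allene's middle carbon, and the C7-N9 bond breaks.

What becomes of the two bonds at C1? C1-N9 rises to a double bond, and C1-C6 drops to a single bond.

What shape do the reacting atoms take at the saddle point? There C1, C6, C7 and N9 form a ring of four atoms.

What is new in the product? `C=[C:6]([C:7](N)=O)/[C:1](C)=[N:9]/C` holds a primary amide and an imine in one chain: C6 now bears the amide carbon C7 beside its methylene end, and N9, the imine nitrogen, bears its methyl group and no carbonyl.

One level throughout, B3LYP-D3(BJ)/def2-SVP, gas phase, geometries and harmonic frequencies included; in this class one molecule passes through the saddle point; each barrier is taken from the minimum at the reactant end of the path. Vibrations keep half a quantum each even at absolute zero: the zero-point energy; its change on the way to the saddle point goes into the barrier. This step's barrier goes from 49.0 kcal/mol in electronic energy to 47.0 kcal/mol with zero-point energy: by -2.0 kcal/mol. -2.3 kcal/mol is the median correction over 194 of the class's steps, and -3.1 kcal/mol to -1.6 kcal/mol holds four in five of them; the step told here lies inside that range. An estimate for a further step of the class: its electronic barrier with 2.3 kcal/mol taken off, give or take 0.8 kcal/mol; at least four counted steps in five bear that out. Here: 46.7 kcal/mol with the median correction, 47.0 kcal/mol by the calculation: 0.3 kcal/mol apart, inside the margin.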